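The step as drawn is `CC(C)(C)OC[C:5]#[CH:9].C[S:8][OH:6]>>CC(C)(C)OC/[CH:5]=[CH:9]/[S@:8](C)=[O:6]`. In the alkyne, C5 bears a methylene group joined to a tert-butoxy oxygen, and its neighbour C9 is the terminal carbon, with one hydrogen of its own. In the sulfenic acid, S8 carries a methyl group and O6, and O6 carries H6. On the right-hand side, the former H6 is bonded to C5, S8 is bonded to C9, and S8 still carries the methyl group and O6. As drawn, from left to right, this step is a syn addition of a sulfenic acid to an alkyne over five centres, giving the vinyl sulfoxide. Two bonds form, C5-H6 and C9-S8, and one breaks, O6-H6.

The structures of the saddle point and of the minima on both sides were optimised at B3LYP-D3(BJ)/def2-SVP, and every other level named below is a single point on those structures. How high is the barrier at that level, what value does each further level give for the same saddle point, and what reaction energy belongs to each?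

What follows is electronic energy at B3LYP-D3(BJ)/def2-SVP in the gas phase wherever nothing else is named, with each barrier counted from the separated molecules. The optimised saddle point carries a barrier in electronic energy above the separated molecules at B3LYP-D3(BJ)/def2-SVP in the gas phase that comes to 6.3 kcal/mol. The first single point returns a barrier in electronic energy above the separated molecules at PBE0-D3(BJ)/def2-TZVP//B3LYP-D3(BJ)/def2-SVP in the gas phase that comes to 5.2 kcal/mol. The second returns a barrier in electronic energy above the separated molecules at ωB97M-V/def2-TZVP//B3LYP-D3(BJ)/def2-SVP in the gas phase that comes to 12.8 kcal/mol. The third returns a barrier in electronic energy above the separated molecules at ωB97X-D/6-311+G(d,p)//B3LYP-D3(BJ)/def2-SVP in the gas phase that comes to 15.6 kcal/mol.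

Now the reaction energies. For the step as a whole, the calculation arrives at a -29.0 kcal/mol reaction energy in electronic energy between the separate, relaxed molecules of the two sides at B3LYP-D3(BJ)/def2-SVP in the gas phase. The first single point returns a -41.0 kcal/mol reaction energy in electronic energy between the separate, relaxed molecules of the two sides at PBE0-D3(BJ)/def2-TZVP//B3LYP-D3(BJ)/def2-SVP in the gas phase. The second returns a -34.2 kcal/mol reaction energy in electronic energy between the separate, relaxed molecules of the two sides at ωB97M-V/def2-TZVP//B3LYP-D3(BJ)/def2-SVP in the gas phase. The third returns a -26.8 kcal/mol reaction energy in electronic energy between the separate, relaxed molecules of the two sides at ωB97X-D/6-311+G(d,p)//B3LYP-D3(BJ)/def2-SVP in the gas phase.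

What separates each single point from the level of the geometry, taken in the same order? In electronic energy in the gas phase, the change from B3LYP-D3(BJ)/def2-SVP to PBE0-D3(BJ)/def2-TZVP//B3LYP-D3(BJ)/def2-SVP lowers the barrier, counted from the separated molecules, by 1.1 kcal/mol. For the second single point, in electronic energy in the gas phase, the change from B3LYP-D3(BJ)/def2-SVP to ωB97M-V/def2-TZVP//B3LYP-D3(BJ)/def2-SVP raises the barrier, counted from the separated molecules, by 6.5 kcal/mol. For the third, in electronic energy in the gas phase, the change from B3LYP-D3(BJ)/def2-SVP to ωB97X-D/6-311+G(d,p)//B3LYP-D3(BJ)/def2-SVP raises the barrier, counted from the separated molecules, by 9.3 kcal/mol.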